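The question: by what path, and over what barrier, does the step `C[C:7](N)=[C:4](C)C.C[C:2](=O)[NH2:5]>>C[C:2](=O)[C:4](C)(C)[C:7](C)(N)[NH2:5]` run?

C7 carries a methyl group and an amino group and is joined by a double bond to C4. C4 carries two methyl groups. In the partner, C2 carries a methyl group, a doubly bonded oxygen and the amino nitrogen N5. In the drawn result C2 keeps its methyl group and its oxygen but is bonded to C4. C4 is now joined to C2, C7 and its two methyl groups. C7 keeps its methyl group and its amino group, and N5 is bonded to it as well. Two bonds form, C2-C4 and N5-C7, and one breaks, C2-N5, while C7-C4 drops to a single bond. The step thus inserts C4 and C7 into the bond between C2 and N5. At the transition state the reacting atoms C2, C4, C7 and N5 form a ring of four atoms.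

From these groups one would expect the electron-rich carbon C4 to approach the carbonyl carbon C2 ahead of the other atoms. The forecaster reasoned that positive charge would then build on C7 and that the carbonyl oxygen would take up negative charge. Only once this polarization was advanced should N5 swing over to C7. C2-C4 should therefore change before C2-N5. The forecaster concluded that the path would run in two stages through one saddle point. The forecaster judged that the transition state would be late since C2-N5 would be largely broken there and C2-C4 substantially formed. The forecaster argued that the amide nitrogen would be a poor leaving group with its lone pair delocalized into the carbonyl. It reasoned that breaking C2-N5 with no proton relay or catalyst would be the expensive part. The forecaster inferred a value for the barrier from that cost.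

The answer now goes along the path. Barriers are counted from the complex of the two partners; unless something else is named they are given in electronic energy, in the gas phase, at B3LYP-D3(BJ)/def2-SVP. By bond order is meant the Wiberg bond order in the IAO basis.

On the climb, the three distances to look at are C2-C4, N5-C7 and C2-N5. In the calculation, at 26% of the stretch of the path in which the bonds change the electronic energy at B3LYP-D3(BJ)/def2-SVP in the gas phase is 40.4 kcal/mol above the complex of the two partners, with C2-C4 at 2.02 Å (bond order 0.35), N5-C7 at 2.44 Å (0.04), C2-N5 at 1.49 Å (0.93).

Where does the transition state lie on this stretch? The transition state comes at 47% of the stretch of the path in which the bonds change. And how high does it stand? The calculation gives a barrier of 49.3 kcal/mol in electronic energy above the complex of the two partners at B3LYP-D3(BJ)/def2-SVP in the gas phase. Beside it stands a barrier of 48.3 kcal/mol in electronic energy above the complex of the two partners at ωB97M-V/def2-TZVP//B3LYP-D3(BJ)/def2-SVP in the gas phase. On the height of the saddle point, the blind forecast of 44.0 kcal/mol for the barrier in electronic energy above the complex of the two partners at B3LYP-D3(BJ)/def2-SVP in the gas phase lies 5.3 kcal/mol under the calculated value. The blind forecast that the transition state would be late does not hold: judged by how far the bond changes have come, the transition state is central.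

Do the three bonds change together or one after the other? The answer lies in the progress of each bond along the stretch. C2-C4 reaches half of its change at 32% of the stretch of the path in which the bonds change. For the two bonds at N5, N5-C7 reaches half of its change at 55% of that stretch, and C2-N5 reaches half of its change at 62% of that stretch. Along the path N5-C7 lags behind C2-C4. As to the sequence of C2-C4 and C2-N5, the blind forecast that C2-C4 would change before C2-N5 along the path holds: along the path C2-C4 changes before C2-N5. Then the shape of the whole path: the forecast that the path would run in two stages does not hold: the path has a single stage.

Beyond the saddle point the atoms to look at are the same three pairs, and C2-N5 is the bond that breaks. At 99% of the stretch of the path in which the bonds change the electronic energy at B3LYP-D3(BJ)/def2-SVP in the gas phase is 15.9 kcal/mol above the complex of the two partners, with C2-C4 at 1.56 Å (bond order 0.91), N5-C7 at 1.49 Å (0.95), C2-N5 at 2.25 Å (0.10). At 99% of that stretch the path is not yet at its end: the energy there lies 8.0 kcal/mol above the minimum at the product end of the path. The step comes with a 7.9 kcal/mol reaction energy in electronic energy between the minima at the two ends of the path at B3LYP-D3(BJ)/def2-SVP in the gas phase.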